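Trifluoromethoxy member: `[CH:4]#[N+:5][CH2-:8].FC(F)(F)OC[C:1]#[CH:9]>>FC(F)(F)OC[C:1]1=[CH:9][CH2:8][N:5]=[CH:4]1`

Benzyl member: `[CH:4]#[N+:5][CH2-:8].c1ccc(CC[C:1]#[CH:9])cc1>>c1ccc(CC[C:1]2=[CH:9][CH2:8][N:5]=[CH:4]2)cc1`

One class holds both reactions shown: taken from left to right as drawn, either one is a 1,3-dipolar cycloaddition of a nitrile ylide to an alkyne.

One change separates the two structures: the side chain of the alkyne ends in a trifluoromethoxy group in the trifluoromethoxy member and in a benzyl group in the benzyl member. Left-hand side of each reaction: two molecules. One is the nitrile ylide `[CH:4]#[N+:5][CH2-:8]`, a chain of three atoms, C4, N5 and C8, with a formal plus on N5 and a formal minus on C8. The other is a terminal alkyne, `[CH:9]#[C:1]COC(F)(F)F` in the trifluoromethoxy member and `[CH:9]#[C:1]CCc1ccccc1` in the benzyl member. Right-hand side: one molecule, `FC(F)(F)OC[C:1]1=[CH:9][CH2:8][N:5]=[CH:4]1` in the trifluoromethoxy member and `[CH:4]1=[N:5][CH2:8][CH:9]=[C:1]1CCc1ccccc1` in the benzyl member. Each has a five-membered ring and carries no formal charges. Its ring atoms run C1, C9, C8, N5, C4. For both reactions, C4-C1 forms and C8-C9 forms, and these two new bonds close the ring. C1-C9 and C4-N5 are each a triple bond on the left-hand side and a double bond on the right-hand side. No bond is drawn as broken. C1 carries a methylene carbon on both sides of each reaction, and the changed group is bonded to that methylene, so one carbon stands between the group and C1.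

Only the kind of energy changes; level and medium stay B3LYP-D3(BJ)/def2-SVP and the gas phase; lower means more negative or less positive, and a lower member is named only where the two differ by more than 1.0 kcal/mol; the structures of reactants and products were optimised once, at B3LYP-D3(BJ)/def2-SVP, and their harmonic frequencies come from that level too; a reaction energy is, for both members, the difference between the separate, relaxed molecules of the two sides, left-hand side subtracted from right-hand side; the conditions behind a free energy are an ideal gas at 1 atm for each molecule, and 298.15 K; a product that is one molecule has less free motion than the two reactants had, and only the free energy counts that loss of entropy.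

In electronic energy the reaction energy of the trifluoromethoxy member is -95.1 kcal/mol and that of the benzyl member -92.8 kcal/mol; the two differ by 2.3 kcal/mol, with the trifluoromethoxy member the lower.

The trifluoromethoxy member has a reaction energy of -76.4 kcal/mol in free energy, the benzyl member one of -73.6 kcal/mol; the two differ by 2.8 kcal/mol, with the trifluoromethoxy member the lower.

The difference, the benzyl member's reaction energy less the trifluoromethoxy member's, is itself a reaction energy: that of a formal exchange, the benzyl member's reaction run forwards and the trifluoromethoxy member's run backwards.

As the kind of energy changes, the trifluoromethoxy member's reaction energy shifts by +18.7 kcal/mol, the benzyl member's by +19.2 kcal/mol; with its sign, the difference is +2.3 kcal/mol before and +2.8 kcal/mol after the change, 0.5 kcal/mol apart.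

For this class the count runs over 330 pairs, which draw on 305 reactions: this change of the kind of energy shifts a reaction energy by 19.2 kcal/mol and the difference within a pair by 0.4 kcal/mol, median sizes; in eight pairs out of ten the difference changes by at most 0.8 kcal/mol; 193 pairs can be ranked in electronic energy, and in free energy the ranking is unchanged in 169, reversed in none and lost, as too close, in 24; this pair is one of the pairs counted for the class.

In the case of one more pair from this class, take the difference in free energy to be its value in electronic energy: within 0.8 kcal/mol of that value eight times out of ten; the ranking is kept in 169 of 193 ranked pairs; for a single reaction energy the median shift is 19.2 kcal/mol: at least twice a difference's 0.4 kcal/mol; agreement between the two settings is counted; the accuracy of the harmonic treatment is a separate matter.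

This pair's own difference changes by 0.5 kcal/mol between the two settings, within the rule's 0.8 kcal/mol; in electronic energy as in free energy, the lower reaction energy belongs to the trifluoromethoxy member.

How often such an estimate holds was counted on some computed cases of the class; for further cases it may hold less often.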